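`Fc1cccc([C:3]([CH:2]=[C:7]=[O:4])=[O:10])c1.[CH2:6]=[O:9]>>Fc1cccc([C:3]2=[CH:2][C:7](=[O:4])[O:9][CH2:6][O:10]2)c1`

`FC(F)(F)[C:3]([CH:2]=[C:7]=[O:4])=[O:10].[CH2:6]=[O:9]>>FC(F)(F)[C:3]1=[CH:2][C:7](=[O:4])[O:9][CH2:6][O:10]1`

Taken from left to right as drawn, the one reaction is a [4+2] cycloaddition of an alpha-oxoketene with a carbonyl compound to a 1,3-dioxin-4-one and so is the other.

The one change between the two structures is the group on C3: a 3-fluorophenyl ring in the 3-fluorophenyl member, a trifluoromethyl group in the trifluoromethyl member. On the left-hand side of each reaction stand two molecules. One is an alpha-oxoketene, in which C3 carries the group and the carbonyl oxygen O10 and is joined through C2 to the ketene carbon C7, which bears O4. The other is formaldehyde, with its carbon C6 and its oxygen O9. On the right-hand side stands one molecule. It holds a six-membered ring. The ring atoms in sequence are C3, C2, C7, O9, C6 and O10. Two bonds form that the left-hand side lacks: O10-C6 and C7-O9. No pair of atoms bonded on the left-hand side is parted on the right-hand side. C3-C2 rises to a double bond. Each of O10-C3, C2-C7 and C6-O9 drops to a single bond. The group stands on C3 on both sides, directly on an atom whose bonds change. In the trifluoromethyl member, the carbon bonded to C3 bears all three fluorines. In the 3-fluorophenyl member, one ring carbon separates the carbon bonded to C3 from the carbon that bears the fluorine.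

Which member has the lower, that is the more negative, reaction energy is said only for differences above 1.0 kcal/mol; both reaction energies are defined alike: the difference between the separate, relaxed molecules of the two sides, with the left-hand side subtracted; at neither level is a structure relaxed again: reactants and products stand as optimised at B3LYP-D3(BJ)/def2-SVP; the reaction energies compared are electronic ones, for the gas phase.

For the reaction energy at B3LYP/def2-SVP the calculation returns -32.7 kcal/mol for the 3-fluorophenyl member and -31.4 kcal/mol for the trifluoromethyl member: a difference of 1.3 kcal/mol, and the 3-fluorophenyl member lies lower.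

At B3LYP-D3(BJ)/def2-SVP the reaction energy of the 3-fluorophenyl member is -36.7 kcal/mol and that of the trifluoromethyl member -35.2 kcal/mol; the difference comes to 1.5 kcal/mol, and the lower value belongs to the 3-fluorophenyl member.

On paper, the trifluoromethyl member's reaction forwards and the 3-fluorophenyl member's backwards add up to an exchange, whose energy is the trifluoromethyl member's reaction energy less the 3-fluorophenyl member's.

As the level changes, the 3-fluorophenyl member's reaction energy shifts by -4.0 kcal/mol, the trifluoromethyl member's by -3.8 kcal/mol: the difference goes from +1.3 kcal/mol to +1.5 kcal/mol, a change of 0.2 kcal/mol.

In this class, where 824 pairs of 468 reactions are counted, the median sizes are 5.6 kcal/mol for the shift of a reaction energy and 0.5 kcal/mol for the change of a difference; in eight pairs out of ten the change stays at 1.1 kcal/mol or less; ranking is possible at B3LYP/def2-SVP for 568 pairs: at B3LYP-D3(BJ)/def2-SVP the ranking comes out the same in 499, opposite in 1, too close to call in 68; that count includes this pair.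

Given a further pair from this class, estimate the difference at B3LYP-D3(BJ)/def2-SVP by the one at B3LYP/def2-SVP; eight times out of ten the two lie within 1.1 kcal/mol; in 499 of the 568 ranked pairs the lower member stays the same; single reaction energies are shifted at least twice as much, 5.6 kcal/mol against 0.5 kcal/mol in the median; the accuracy of either level is not what these counts test.

Carried over unchanged, this pair's difference would be off by 0.2 kcal/mol, within the 1.1 kcal/mol allowed; and the 3-fluorophenyl member keeps the lower reaction energy from B3LYP/def2-SVP to B3LYP-D3(BJ)/def2-SVP.

How often such an estimate holds was counted on some computed cases of the class; for further cases it may hold less often.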